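On the left of `CC[S+:6]([CH2:9][CH3:4])[CH-:2]C1CCC1>>[CH2:4]=[CH2:9].CC[S:6][CH2:2]C1CCC1`, sulfur S6 carries a formal positive charge and the carbon C2 bonded to it a formal negative charge. A cyclobutyl group and one hydrogen sit on C2. Two ethyl groups sit on S6, and one of them is the reacting one: its methylene carbon C9 is bonded to S6, and its methyl carbon C4 bears H4 among three hydrogens. This single molecule, `CC[S+:6]([CH-:2]C1CCC1)[CH2:9][CH3:4]`, is the whole left side and is neutral overall. As drawn, from left to right, this step is an alpha',beta elimination of a free sulfonium ylide over five centres, the ylide carbon taking the beta hydrogen, giving an alkene and a sulfide. The atoms C2, S6, C9, C4 and H4 form one connected chain in the drawing, with C2 and H4 at its two ends. On the product side, H4-C2 is a new bond, while H4-C4 and C9-S6 are gone. C4-C9 rises to a double bond, and C4 and C9 make up ethene, `[CH2:4]=[CH2:9]`, which holds neither S6 nor H4. The other product, `CC[S:6][CH2:2]C1CCC1`, is a neutral sulfide, ethyl cyclobutylmethyl sulfide. In it neither S6 nor C2 carries a formal charge, and C2 bears two hydrogens, the former H4 among them. The right side holds two molecules. Both reaction energies are taken between the separate, relaxed molecules of the two sides, the reactant side's energy being taken off the product side's; the class is one in which one molecule becomes two; the geometries, the harmonic frequencies and the energies all come from one level, B3LYP-D3(BJ)/def2-SVP in the gas phase; the free energies refer to 298.15 K and to ideal gases at 1 atm each; by the entropy term is meant minus the temperature times the step's change of entropy: plus where entropy falls, minus where it rises. This step's reaction energy is -26.4 kcal/mol in electronic energy and -37.6 kcal/mol in free energy: a correction of -11.2 kcal/mol. -10.3 kcal/mol is the entropy term by itself: splitting one molecule into two trades vibration for translation and rotation; zero-point energy and thermal enthalpy account for the other -0.9 kcal/mol of the correction. Over all 8,900 computed steps in which one molecule becomes two, whatever their class, none larger than 27 non-hydrogen atoms, the correction has a median of -15.2 kcal/mol, and four in five lie between -17.1 kcal/mol and -13.4 kcal/mol; without a class to go by, the rule by the count of molecules gives the estimate: the electronic reaction energy less 15.2 kcal/mol, with a margin of 1.9 kcal/mol. The margin is too narrow for some kinds of splitting, though, which take off about 18 kcal/mol. The 62 steps counted for this class have their median correction at -13.0 kcal/mol, and four in five of the corrections lie between -13.9 kcal/mol and -12.0 kcal/mol; the step told here stands over that range. The class's own rule puts the reaction energy in free energy of a further step of the class at its electronic reaction energy less 13.0 kcal/mol, margin 1.0 kcal/mol (how far that range reaches from its median: at least four in five of the counted steps stay within that margin); what the margin covers is the correction's spread, not the error of a reaction energy. On this step, by the count of molecules alone, -26.4 kcal/mol less 15.2 kcal/mol gives -41.6 kcal/mol, which lies 4.0 kcal/mol from the computed -37.6 kcal/mol: outside the count's margin of 1.9 kcal/mol. With the class known, -26.4 kcal/mol less 13.0 kcal/mol comes to -39.4 kcal/mol, which leaves 1.8 kcal/mol to the computed -37.6 kcal/mol, outside the class's margin of 1.0 kcal/mol; here the class's rule comes nearer.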